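`CC[C:3]1=[C:9](C(F)(F)F)[O:7][C:10](=[O:8])[C:4]1=[O:2]`

Look at the ring and at what hangs on it: that is where you start. You have five ring atoms, C3, C9, O7, C10 and C4, in that sequence round the ring, and none of them carries a hydrogen. C3 bears the ethyl group. Its neighbour C9 bears the trifluoromethyl group, and C3-C9 is the one carbon-carbon double bond of the ring. What sits on the other side of C9? The ring oxygen O7, and beyond it C10, a carbonyl carbon with O8 on it. C10 is joined to C4, a second carbonyl carbon with O2 on it, and C4 is joined back to C3. So you have two carbonyl groups on adjacent ring carbons, with the ethyl group on the carbon next to C4 and the trifluoromethyl group on the carbon next to O7.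

The step in full: `CC[C:3]1=[C:9](C(F)(F)F)[O:7][C:10](=[O:8])[C:4]1=[O:2]>>CC[C:3]([C:9](C(F)(F)F)=[O:7])=[C:4]=[O:2].[C-:10]#[O+:8]`.

The step drawn here, read from left to right, is a loss of carbon monoxide from a furan-2,3-dione to an alpha-oxoketene.

What has to happen to the ring? Compare the two sides atom by atom. C10 and O8 appear on the right as carbon monoxide, `[C-:10]#[O+:8]`, so C10 has to part from both of its ring neighbours. Two bonds break: O7-C10 breaks, and C10-C4 breaks. No bond forms between atoms that were apart. And what becomes of the rest? You are left with the open chain `CC[C:3](=[C:4]=[O:2])[C:9](=[O:7])C(F)(F)F`, and the bonds that stay change their order. O7-C9 rises to a double bond, so O7 becomes the oxygen of a ketone at C9, which still carries the trifluoromethyl group. C3-C9 drops to a single bond. C4-C3 rises to a double bond, and C4, still holding O2, becomes the middle carbon of the ketene unit. C10-O8 rises to the triple bond of carbon monoxide as drawn. C3 keeps the ethyl group and now bears the ketone carbon C9 and the ketene carbon C4.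

A bond's progress is the share made of its change in Wiberg bond order from end to end of the path; the energies, electronic, in the gas phase, at B3LYP-D3(BJ)/def2-SVP, count from the minimum at the reactant end of the path. This step's barrier is 28.4 kcal/mol and its reaction energy +17.6 kcal/mol. At the saddle point O7-C10 measures 2.12 Å (bond order 0.21) and C10-C4 measures 2.05 Å (bond order 0.38). 68%: so far, on the mean, the two breaking bonds have come at the saddle point; over 158 steps of the class, computed alike, the median is 69%, and the middle eight tenths run from 65% to 74%: this step lies inside that span. Up to a reaction energy of +18.8 kcal/mol, their median, these steps make up the less uphill half, with saddle points at a median of 67%; the other half at 72%: in this class the bonds have come less far at the saddle points of the less uphill steps; this step is of the less uphill half. Three classes computed alike, in the order of their median reaction energies, each with that median and with the median of how far the bonds have come at its saddle points: 67 steps of the kind an allylboration of an aldehyde: -36.4 kcal/mol, 38%; 43 steps of the kind a retro-Diels-Alder loss of an alkene from a bicyclooctadiene to an arene: -10.3 kcal/mol, 50%; this step's own class, 158 steps: +18.8 kcal/mol, 69%. In 78 of every 100 steps of this step's class the bond that stands in O7-C10's place is further along at the saddle point than the one in C10-C4's, in 0 the other way round; in 22 the two are level or no call can be made; in this step O7-C10 is the further along. Within 5 points of the median of this step's class: there lie eight of ten or more of its steps, and so much a next step of the class has to allow for; less far the less uphill that next step is.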